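Before trusting any barrier for this step, ask what the structures themselves show. The step as drawn is `c1cc2c[n:6]ccc2c(OCc2c3nonc3ccc2)c1.C[CH2:2][Br:4]>>c1ccc(COc2c3cc[n+:6]([CH2:2]C)cc3ccc2)c2nonc12.[Br-:4]`. The nitrogen N6 sits in a six-membered ring, has a ring carbon bonded on either side and carries no hydrogen; the oxygen-linked side chain stands on the other ring of the fused pair. C2 carries a methyl group, two hydrogens and Br4. N6-C2 forms and C2-Br4 breaks, and the product side holds a formal positive charge on N6 beside a bromide ion. What happens here is an SN2 attack on an alkyl halide by a pyridine-type nitrogen.

What has to be known next? How high is the saddle point, in which kind of energy, and counted from what? A number needs its terms stated: counting starts at the separated molecules, in gas-phase electronic energy, where nothing else is named. OrbMol v2 (a neural network potential) yielded both geometries and energies. On those terms, this step has a 27.2 kcal/mol barrier, in electronic energy, above the separated molecules. The path began from a single initial conformer.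

Is electronic energy the only figure to ask for? The sceptic's next demand is the free energy, and that depends on how soft vibrations are handled. The treatment of low modes after Grimme gives each vibration an entropy between that of a harmonic oscillator and that of a free rotor, closer to the rotor the softer the vibration, while zero-point energy and enthalpy stay harmonic. On the scale of free energy (1 atm, 298 K, low modes after Grimme), the barrier from the isolated molecules stands 13.0 kcal/mol higher than in electronic energy. The saddle point then stands at a 40.2 kcal/mol barrier, in free energy, above the separate molecules.

One doubt remains: does the count begin with the two molecules apart, or with the two held together? The electronic barrier is 3.1 kcal/mol higher from the two partners' complex than from the separated molecules. The electronic figure on that second zero is a 30.3 kcal/mol barrier, in electronic energy, above the complex of both partners. Free energy on the same zero gives a 32.4 kcal/mol barrier, in free energy, above the two partners' complex. The potential was built to copy ωB97M-V with def2-TZVPD.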